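Bonds to make and break, from the labels on the drawn step: `[CH:4]#[N+:6][CH2-:8].COC[N:7]=[C:5](C)C>>COC[N:7]1[CH2:8][N:6]=[CH:4][C:5]1(C)C`. The step drawn here, read from left to right, is a 1,3-dipolar cycloaddition of a nitrile ylide to an imine.

Two new bonds stand on the product side, C4-C5 and C8-N7. C4-C5 joins the end of the ylide that has one hydrogen to the imine carbon, and C8-N7 joins the methylene end of the ylide to the imine nitrogen. Nothing is cut outright; what is gone is multiple-bond character. C5-N7, the double bond of the imine, drops to a single bond, and the triple bond of the ylide between C4 and N6 ends up as a double bond. On the left stands the ylide `[CH:4]#[N+:6][CH2-:8]`, a chain of three heavy atoms: C4 with its hydrogen, N6 in the middle with the formal plus charge, and C8 with two hydrogens and the formal minus charge. Its partner is the imine `COC[N:7]=[C:5](C)C`, with a methoxymethyl group on N7 and two methyl groups on C5. On the right stands one molecule, `COC[N:7]1[CH2:8][N:6]=[CH:4][C:5]1(C)C`, which has no formal charges. Its five-membered ring runs N7, C8, N6, C4, C5, and C5 carries the two methyl groups as a ring member between C4 and N7.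

By reaction energy is meant the difference between the separate, relaxed molecules of the two sides; the two levels differ in how the energy is computed, not in the structures: the geometries are those of B3LYP-D3(BJ)/def2-SVP; the energies are electronic, in the gas phase. At B3LYP/def2-SVP this step's reaction energy is -54.7 kcal/mol; at B3LYP-D3(BJ)/def2-SVP it is -62.0 kcal/mol, a shift of -7.3 kcal/mol. In this class, with 45 steps counted, the shift has a median of -6.8 kcal/mol, eight of ten from -8.8 kcal/mol to -5.6 kcal/mol; among those counted, this step lies inside that span. As to a further step of the class, take 6.8 kcal/mol off the value at B3LYP/def2-SVP, and the result estimates that step's reaction energy at B3LYP-D3(BJ)/def2-SVP, usually to within 2.0 kcal/mol, that span's farthest reach from its median; what the margin covers is the shift's spread among the counted steps, not the error of either level. Applied to this step, the rule turns -54.7 kcal/mol into -61.5 kcal/mol (less 6.8 kcal/mol); the value computed at B3LYP-D3(BJ)/def2-SVP is -62.0 kcal/mol, 0.5 kcal/mol away, inside the margin.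

How often such an estimate holds was counted on some computed cases of the class; for further cases it may hold less often.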